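A: The step as drawn: `O(c1/c(ccc([cH:9][c:5]1)-c1ccc(cc1)N1C[C@@H](CNC(=O)C)OC1=O)=N/C)C[CH:7]=[CH2:4]>>N(C(=O)C)C[C@@H]1CN(C(O1)=O)c1ccc(cc1)-c1[cH:9][c:5]2c(/c(=N/C)cc1)OC[CH:7][CH2:4]2`.

A: The forecaster pictured a very reactive radical localised at C5 and reaching for the methylene end C4.

A: Read left to right, the step is a six-membered ring closure by an aryl radical on an allyl group.

B: Read the drawing for me. What sits where?

A: The allyl group hangs on an ether oxygen, and that oxygen stands on the ring carbon next to C5. C5 is bonded to C9 in the same ring. C4-C5 is the bond that forms. The product has a new six-membered ring that holds the ether oxygen, and the radical centre of the product is C7.

B: What did the forecaster make of the energy of that change?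

A: The forecaster reasoned that trading an alkene pi bond for a strong carbon-carbon single bond would be strongly exothermic. It concluded that the transition state should be early, with a long forming bond.

B: What would help the attack?

A: The forecaster argued that attack at the open terminal methylene should be easy.

B: And what would stand against it?

A: The forecaster thought the tether short for this reach. It reasoned that the alkene must twist to bring its pi face to the radical lobe.

B: Does the distant aryl part count?

A: The forecaster assumed that the distant aryl group would have little effect.

B: And the floppy chain?

A: The forecaster expected that freezing the rotations of the allyl chain would add to the free energy. It judged that an early transition state would fix the length of the forming bond.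

B: Now the calculation. On what terms?

A: Throughout we keep to the setting: gas-phase free energy (low modes after Grimme, at 298 K and 1 atm), with barriers measured from the starting minimum. The energies and geometries are those of a neural network potential named OrbMol v2.

B: How high is the step?

A: Here this step has a barrier of 11.6 kcal/mol. The blind guess of 9.0 kcal/mol for the barrier came out 2.6 kcal/mol too low. The barrier comes from a single initial conformer.

B: And the balance between the two sides?

A: Overall the calculation arrives at a reaction energy that comes to -27.4 kcal/mol from start to end of the path.

B: Now the geometry. What does the double bond of the allyl group look like?

A: Side by side, the three structures show C4-C7 of length 1.32 Å at the path's reactant end, C4-C7 at 1.34 Å in the transition state and C4-C7 at 1.48 Å at the product end.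

B: And the ring bond at C5?

A: The optimised structures have C5-C9 of length 1.36 Å at the path's reactant end, C5-C9 at 1.40 Å in the transition state and C5-C9 at 1.45 Å at the product end.

B: That leaves the bond that forms.

A: In the computed geometries one finds C4-C5 of length 1.52 Å at the path's end and C4-C5 at 2.28 Å at the saddle. The forecast of 2.30 Å for C4-C5 proved 0.02 Å too long. The potential approximates ωB97M-V with def2-TZVPD.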